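The bonds to make and break, going by the labels in `O=[C:1]1[CH2:2][C:3](c2ncco2)=[C:6](c2ccccc2)[CH2:4][O:5]1>>O=[C:1]=[O:5].c1ccc([C:6]([C:3](c2ncco2)=[CH2:2])=[CH2:4])cc1`: C2-C1 and C4-O5 break, C2-C3, C6-C4 and O5-C1 rise to double bonds, and C3-C6 drops to a single bond.

Start with the left side and walk round its ring. C1 is a carbonyl carbon, joined to its carbonyl oxygen, to the ring oxygen O5 and to the methylene carbon C2. Walk on from C2 and you reach C3, which carries the oxazole ring through the oxazole carbon that stands between nitrogen and oxygen. C3 is double-bonded to C6, and C6 carries the phenyl ring. C6 is joined to the second methylene carbon, C4, and C4 is joined to O5, so the ring closes with six atoms. This is a lactone, and its one ring double bond, C3-C6, lies across the ring from O5-C1.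

Now cut C2-C1 and C4-O5 on the drawing, and the ring falls into two parts. One part is C1 with its two oxygens, and that is carbon dioxide, `O=C=O`. The other part is the four-carbon chain C2, C3, C6, C4. C2 and C4 become the two methylene ends of the diene `[CH2:4]=[C:6]([C:3](=[CH2:2])c1ncco1)c1ccccc1`, and C3 and C6 are its inner carbons, still carrying the oxazole ring and the phenyl ring. Every bond of the ring changes in this step, and the two side rings simply ride along. How high is the barrier for this step?

Each number in a solvent rests on single points at the gas-phase geometries, in electronic energy at B3LYP-D3(BJ)/def2-SVP, and is set against the gas phase; the barrier is counted from the minimum at the reactant end of the path; up to 0.5 kcal/mol counts as about the same. The calculation finds a barrier of 41.2 kcal/mol in the gas phase for this step. The conductor-like model lowers the barrier by 3.0 kcal/mol in acetonitrile and lowers it by 1.5 kcal/mol in toluene. O5 is the ring oxygen that stays on C1. SMD lowers the barrier by 2.0 kcal/mol in acetonitrile and lowers it by 0.6 kcal/mol in toluene. C4 is the methylene carbon bonded to O5 in the drawn ring. Between the conductor-like model and SMD the barrier differs most for acetonitrile: by 1.0 kcal/mol, SMD's being the higher. Charges are IAO charges. The labelled atoms are the ring atoms as drawn, C1, C2, C3, C6, C4 and O5, and at them C2-C1 and C4-O5 break, C2-C3, C6-C4 and O5-C1 rise to double bonds, and C3-C6 drops to a single bond. The labelled atoms bear 0.23 e more charge, whatever its sign, at the transition state than at the reactant end of the path. In every 100 steps computed alike whose labelled atoms bear over 0.10 e more charge, signs aside, at the transition state, acetonitrile in the conductor-like model lowers the barrier in 64, raises it in 16 and leaves it about the same in 20: this step belongs to the 64 with the lower barrier; in SMD acetonitrile lowers this step's barrier.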